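In `CC[C:2]#[N+:1][S-:8].Fc1cc(F)cc([C:7]#[N:3])c1>>CC[c:2]1[n:1][s:8][c:7](-c2cc(F)cc(F)c2)[n:3]1` two bonds have to be made, C2-N3 and S8-C7, and none is drawn as breaking. On the left, C2-N1 and N3-C7 are drawn as triple bonds, one in each partner; on the right, both atom pairs stand in the ring. The ethyl group stays on C2 and the difluorophenyl group on C7. The product `CCc1nsc(-c2cc(F)cc(F)c2)n1` is a neutral molecule with a five-membered ring. As drawn, from left to right, this step is a 1,3-dipolar cycloaddition of a nitrile sulfide to a cyano group.

One saddle point lies between these structures, yet several numbers can be quoted as its barrier. How high is that barrier? What happens to the number when thermal terms enter, and what happens when the count begins somewhere else?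

In what follows, unless something else is named, an energy here is an electronic energy at ωB97M-V/def2-TZVP on geometries from B3LYP-D3(BJ)/def2-SVP in the gas phase and a barrier is counted from the separated molecules. On this convention the step has a 5.7 kcal/mol barrier at ωB97M-V/def2-TZVP//B3LYP-D3(BJ)/def2-SVP in the gas phase, in electronic energy, above the separated molecules. Until the zero changes, every value below belongs to that same saddle point and that same starting point. The corrections now come in one at a time.

Zero-point energy is the vibrational energy that a molecule keeps even in its lowest vibrational state. With this term included, the calculation gives a 6.5 kcal/mol barrier at ωB97M-V/def2-TZVP//B3LYP-D3(BJ)/def2-SVP in the gas phase, in electronic energy with zero-point energy, above the separated molecules. The next entry is a 6.2 kcal/mol barrier at ωB97M-V/def2-TZVP//B3LYP-D3(BJ)/def2-SVP in the gas phase, in enthalpy, above the separated molecules. Free energy then brings an 18.4 kcal/mol barrier at ωB97M-V/def2-TZVP//B3LYP-D3(BJ)/def2-SVP in the gas phase, in free energy (harmonic, 1 atm), above the separated molecules. A separate treatment of the low modes gives a 19.7 kcal/mol barrier at ωB97M-V/def2-TZVP//B3LYP-D3(BJ)/def2-SVP in the gas phase, in free energy (low modes after Grimme, 1 atm), above the separated molecules. The standard state is the remaining choice, and its change appears in two values. For the harmonic treatment the step shows a 16.5 kcal/mol barrier at ωB97M-V/def2-TZVP//B3LYP-D3(BJ)/def2-SVP in the gas phase, in free energy (harmonic, 1 M), above the separated molecules. For the other treatment of the low modes it shows a 17.8 kcal/mol barrier at ωB97M-V/def2-TZVP//B3LYP-D3(BJ)/def2-SVP in the gas phase, in free energy (low modes after Grimme, 1 M), above the separated molecules.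

A second starting point is the complex that the two molecules form. From this minimum the calculation finds a 14.6 kcal/mol barrier at ωB97M-V/def2-TZVP//B3LYP-D3(BJ)/def2-SVP in the gas phase, in electronic energy, above the complex of the two partners. Its free-energy counterpart is a 17.2 kcal/mol barrier at ωB97M-V/def2-TZVP//B3LYP-D3(BJ)/def2-SVP in the gas phase, in free energy (harmonic, 1 M), above the complex of the two partners.

How far apart do the two zeros lie? Counted from the complex of the two partners the barrier in electronic energy at B3LYP-D3(BJ)/def2-SVP in the gas phase is 10.6 kcal/mol higher than counted from the separated molecules. The depth of the complex is no sharp number here: in a double-zeta basis close partners borrow each other's basis functions, and that lowers both the complex and the transition state by a few kcal/mol against the separated molecules.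

Where does the step lead? The path has a reaction energy of -44.3 kcal/mol at B3LYP-D3(BJ)/def2-SVP in the gas phase, in electronic energy, between the minima at the two ends of the path. It also has a reaction energy of -49.7 kcal/mol at ωB97M-V/def2-TZVP//B3LYP-D3(BJ)/def2-SVP in the gas phase, in electronic energy, between the minima at the two ends of the path.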